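`C[C:3](C)=[S+:4][O-:2].C[C:8]#[C:1]c1cc(F)cc(F)c1`

I start with what is drawn. The first reactant is `C[C:3](C)=[S+:4][O-:2]`, with two methyl groups on C3 and with S4 between C3 and O2. The alkyne carries a methyl group on C8. The group on C1 is what varies: 3,5-difluorophenyl in `C[C:8]#[C:1]c1cc(F)cc(F)c1`, trifluoromethyl in `C[C:8]#[C:1]C(F)(F)F`. Everything else is identical. Now the bonds. C3-C8 forms. O2-C1 forms. That closes a ring of five atoms: C3, S4, O2, C1 and C8. The varied group sits directly on C1, an atom where a new bond forms.

What would one expect from these structures? The forecaster reasoned that C3 would be the electron-rich end and would donate into the empty orbital of the alkyne. It reasoned that a more electron-poor alkyne would have a lower barrier. The forecaster judged that the trifluoromethyl group would withdraw more strongly than the aryl ring. It argued that the aryl ring would lose part of its conjugation as the alkyne bends. It expected a tighter complex for the aryl member, and that complex would deepen the starting point. The forecaster concluded that the trifluoromethyl member would have the lower barrier, and it guessed a figure for the gap.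

What follows is electronic energy at ωB97M-V/def2-TZVP on geometries from B3LYP-D3(BJ)/def2-SVP in the gas phase wherever nothing else is named, with each barrier counted from the complex of the two partners. On the direction of the effect, the blind forecast that the trifluoromethyl member would have the lower barrier holds: the barrier in electronic energy above the complex of the two partners at ωB97M-V/def2-TZVP//B3LYP-D3(BJ)/def2-SVP in the gas phase for the trifluoromethyl member, 27.7 kcal/mol, is lower than that for the 3,5-difluorophenyl member, 30.5 kcal/mol. The blind forecast of 3.0 kcal/mol for the gap by which the trifluoromethyl member would lie below the other, both barriers taken in electronic energy above the complex of the two partners at ωB97M-V/def2-TZVP//B3LYP-D3(BJ)/def2-SVP in the gas phase, came out 0.2 kcal/mol too large, which counts as a hit. With the group on C1 exchanged, the barrier in electronic energy above the complex of the two partners at ωB97M-V/def2-TZVP//B3LYP-D3(BJ)/def2-SVP in the gas phase of the 3,5-difluorophenyl member lies 2.8 kcal/mol above that of the trifluoromethyl member.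

I turn to each transition state. Bond orders are Wiberg bond orders in the IAO basis and charges are IAO charges, at B3LYP-D3(BJ)/def2-SVP. The varied group stands on C1. My next question is O2-C1. In the optimised structures, O2-C1 at the transition state of the trifluoromethyl member, 2.03 Å, is shorter than that bond at the transition state of the 3,5-difluorophenyl member, 2.27 Å. Now C3-C8, the other forming bond. On that bond, C3-C8 at the transition state of the trifluoromethyl member, 2.35 Å, is longer than that bond at the transition state of the 3,5-difluorophenyl member, 2.17 Å. I want one member's own balance of the two bonds. Within the 3,5-difluorophenyl member, at the transition state of the 3,5-difluorophenyl member, O2-C1 is less advanced than C3-C8. Then the place on the path. Along the path, the transition state is early in both members.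

Now the charges. I begin at C1, the atom that bears the group. The charge on C1 at the transition state of the trifluoromethyl member, -0.04 e, is more negative than that at the transition state of the 3,5-difluorophenyl member, 0.02 e. The other atom of that new bond is O2. The charge on O2 at the transition state of the 3,5-difluorophenyl member, -0.72 e, is more negative than that at the transition state of the trifluoromethyl member, -0.67 e. The atoms of the second forming bond remain. The two members are about the same in the charge on C3 and the charge on C8, all at the transition state. Then the end of the step, the finished ring. The reaction energy in electronic energy between the minima at the two ends of the path at ωB97M-V/def2-TZVP//B3LYP-D3(BJ)/def2-SVP in the gas phase for the trifluoromethyl member, -42.8 kcal/mol, is lower than that for the 3,5-difluorophenyl member, -40.6 kcal/mol.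

One question remains. Does the C3-C8 distance go along with the barrier here?

In this pair the lower barrier in electronic energy above the complex of the two partners at ωB97M-V/def2-TZVP//B3LYP-D3(BJ)/def2-SVP in the gas phase goes with the longer C3-C8 distance at the transition state.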